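`C1CC[S:8]CC1.C/C=C/[CH2:7][Br:5]`

All right, let us start at the board with what sits on the reacting atoms. C7 is a methylene carbon that bears Br5 on one side and a carbon-carbon double bond on the other, and that double bond carries a methyl group at its other end. The sulfide is a six-membered ring with five methylene groups and one sulfur atom. S8 is that ring sulfur, with a methylene on either side. We write the whole step out: `C1CC[S:8]CC1.C/C=C/[CH2:7][Br:5]>>C/C=C/[CH2:7][S+:8]1CCCCC1.[Br-:5]`. The step drawn here, read from left to right, is a bimolecular alkylation of a sulfide by an alkyl halide to a sulfonium salt. Reading the drawing, we see that S8-C7 forms and C7-Br5 breaks. On the right we have S8 with a formal positive charge in a cation, and Br5 as a bromide anion.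

What should happen, judging from the structures alone? The forecaster pictured S8 attacking C7 from the side opposite Br5. The forecaster reasoned that the two bond changes would pass through a single transition state, so the path should run in one stage. The forecaster expected that transition state near the centre. It reasoned that S8-C7 should be less formed at that point than C7-Br5 would be broken, and that C7-Br5 would change earlier. The forecaster inferred the height of the barrier above the complex from the allylic primary bromide and the thioether sulfur in a polar medium.

Now we turn to the calculation, and we fix our conventions on the board. Energies are given in electronic energy at B3LYP-D3(BJ)/ma-def2-SVP (with p functions on hydrogen) in a conductor-like polarizable continuum model of acetonitrile, unless something else is named, and a barrier is counted from the complex of the two partners; the geometries were optimised in that medium too. Charges are IAO charges and bond orders are Wiberg bond orders in the IAO basis.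

We walk along the path now. Watching S8-C7 and C7-Br5 in the calculation, we see that at 2% of the stretch of the path in which the bonds change the electronic energy at B3LYP-D3(BJ)/ma-def2-SVP (with p functions on hydrogen) in a conductor-like polarizable continuum model of acetonitrile is 2.0 kcal/mol above the complex of the two partners, with S8-C7 at 3.21 Å (bond order 0.03), C7-Br5 at 2.14 Å (0.81). On the form of the path: the blind forecast that the path would run in one stage holds: the path has a single stage.

Where does the transition state lie? The transition state comes at 42% of the stretch of the path in which the bonds change. The blind forecast that the transition state would be central holds: judged by how far the bond changes have come at the transition state, 42% on average (under 40% early, over 60% late), the transition state is central; the per cent of the stretch says where it lies on the way, which is another measure.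

How high is the barrier? The computed answer is a 15.1 kcal/mol barrier in electronic energy above the complex of the two partners at ωB97M-V/def2-TZVP//B3LYP-D3(BJ)/ma-def2-SVP (with p functions on hydrogen) in a conductor-like polarizable continuum model of acetonitrile. Beside it stands a 7.0 kcal/mol barrier in electronic energy above the complex of the two partners at B3LYP-D3(BJ)/ma-def2-SVP (with p functions on hydrogen) in a conductor-like polarizable continuum model of acetonitrile. The blind forecast of 17.0 kcal/mol for the barrier in electronic energy above the complex of the two partners at B3LYP-D3(BJ)/ma-def2-SVP (with p functions on hydrogen) in a conductor-like polarizable continuum model of acetonitrile lies 10.0 kcal/mol over the calculated value.

And do the bonds change together or one after the other? C7-Br5 is half changed at 35% of the stretch of the path in which the bonds change, while S8-C7 is half changed at 66% of that stretch. As to the sequence of the two changes, the blind forecast that C7-Br5 would change before S8-C7 along the path holds: along the path S8-C7 lags behind C7-Br5.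

We go on along the path with S8-C7 and C7-Br5 in view, and the computed structure shows that at 98% of the stretch of the path in which the bonds change the electronic energy at B3LYP-D3(BJ)/ma-def2-SVP (with p functions on hydrogen) in a conductor-like polarizable continuum model of acetonitrile is 4.2 kcal/mol below the complex of the two partners, with S8-C7 at 2.02 Å (bond order 0.82), C7-Br5 at 3.25 Å (0.03). The point at 98% of that stretch is not the path's end: its energy stands 7.8 kcal/mol above the minimum at the product end of the path. In the calculation the step has a reaction energy in electronic energy between the minima at the two ends of the path at B3LYP-D3(BJ)/ma-def2-SVP (with p functions on hydrogen) in a conductor-like polarizable continuum model of acetonitrile that comes to -12.0 kcal/mol.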